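The rings of `S(=O)(=O)(c1ccc(-c2c(F)cccc2)cc1)[N:6]1[CH2:5][CH2:1][CH:4]([CH2:2][CH2:3]1)[N:7]1CCC(CC1)C` form a chain: a piperidine with a methyl group opposite its nitrogen N7 is joined through N7 to C4 of a central piperidine, and the nitrogen of that central ring, N6, carries a sulfonyl group leading to a benzene ring, which in turn bears a second benzene ring with fluorine beside the link. No bond forms or breaks: this is a piperidine ring passing out of its chair. The ring that folds is the central one, C1-C5-N6-C3-C2-C4, with the methylpiperidine hanging on C4 and the sulfonyl arm on N6. Both energies and geometries are those of OrbMol v2 (a neural network potential). The drawing leaves several questions open. Where does N7 stand on C4? Into what shape does the ring go? What happens around N6, and to the pucker of the ring? What does the passage cost? In the chair, N7 on C4 is equatorial. From the chair the ring goes over to a twist-boat. At the saddle point the total of the bond angles around N6 comes to 359°; it is about 355° in the chair and about 350° in the twist-boat. The total pucker of the ring reads 0.51 Å in the transition structure, against 0.53 Å in the chair and 0.69 Å in the twist-boat. The potential approximates ωB97M-V/def2-TZVPD. The energies of the same three points answer the last question. Gas-phase electronic energy is meant, measured from the first minimum. On leaving the chair, the ring crosses a barrier of 9.2 kcal/mol. The barrier is that of a single initial conformer. The second minimum sits 4.3 kcal/mol above the first. The twist-boat lies behind a return barrier of 4.9 kcal/mol. This is the first leg of a ring inversion; the way on to the other chair was not computed.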